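What happens to the bonds when this tert-butyl ring gives up carbon dioxide, and what does the barrier of that step come to?

Start with what the drawing puts on the reacting atoms: `CC(C)(C)[C@@H:1]1[CH:2]=[CH:9][CH2:7][C:8](=O)[O:4]1>>CC(C)(C)/[CH:1]=[CH:2]\[CH:9]=[CH2:7].O=[C:8]=[O:4]`.

The step drawn here, read from left to right, is a retro-hetero-Diels-Alder loss of carbon dioxide from a 3,6-dihydro-2-pyranone to a diene.

The reactant, `CC(C)(C)[C@@H:1]1[CH:2]=[CH:9][CH2:7][C:8](=O)[O:4]1`, is a six-membered ring of five carbons and one oxygen, running C1, C2, C9, C7, C8, O4 and back to C1. A tert-butyl group sits on C1, which also carries one hydrogen and the ring oxygen O4, and C1 is the one stereocentre of the molecule. C2 and C9 are the two carbons of the ring double bond, each with one hydrogen and no other group. C7 is a methylene carbon, with two hydrogens, joined to C9 and to the carbonyl carbon C8. C8 bears the carbonyl oxygen and is bonded to the ring oxygen O4.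

Two bonds of the ring break in this step: C7-C8 and C1-O4. The atoms C8 and O4 stand between these two breaks, so they leave as one unit, with the carbonyl oxygen still on C8. O4-C8 rises to a double bond, and that unit is the second product, `O=C=O`. On the carbon side, C2-C1 rises to a double bond, C7-C9 rises to a double bond, and C9-C2 drops to a single bond.

The four carbons left behind, C1, C2, C9 and C7, make up an open chain, `[CH2:7]=[CH:9]/[CH:2]=[CH:1]\C(C)(C)C`, with the tert-butyl group on its C1 end, a methylene end at C7, and Z geometry as drawn at the C1-C2 double bond. Neither product contains a ring.

Counted from the reactant at its lowest located minimum; in this class one molecule passes through the saddle point; all at B3LYP-D3(BJ)/def2-SVP, geometries and harmonic frequencies too, as an ideal gas at 298.15 K and 1 atm.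

A Gibbs free energy of activation adds to the electronic barrier the changes in zero-point energy, thermal enthalpy and, times minus the temperature, entropy.

In electronic energy 48.3 kcal/mol, in free energy 45.8 kcal/mol: this reaction's correction comes to -2.5 kcal/mol.

The entropy term alone comes to -0.3 kcal/mol: a single molecule keeps its translation and nearly all its rotation on the way to the saddle point.

491 reactions counted for the class: a median correction of -2.2 kcal/mol, four in five between -2.9 kcal/mol and -1.4 kcal/mol; here it lies inside that range.

Taking 2.2 kcal/mol off the electronic barrier of each of these reactions gave the one in free energy to within 0.8 kcal/mol in at least four cases in five: the margin to keep.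

Here: 48.3 kcal/mol less 2.2 kcal/mol leaves 46.1 kcal/mol, against 45.8 kcal/mol computed: 0.3 kcal/mol apart, inside the margin. This step's electronic barrier is better taken from ωB97M-V/def2-TZVP, which on the same geometries gives 55.4 kcal/mol.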